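Notes for later, on what "the barrier" means for one step. On the left of `C[C:6]#[N+:5][CH2-:1].C/[CH:2]=[N:9]/C>>C[C:6]1=[N:5][CH2:1][N:9](C)[C@H:2]1C`, a methyl group sits on C6, and C6 is triple-bonded to N5, which bears the formal plus charge. Next to N5 stands C1, a bare methylene end with the formal minus charge. In the other partner, C2 carries a methyl group and one hydrogen, N9 carries a methyl group, and the two share a double bond. On the right, the three methyl groups are still in place, on C6, on C2 and on N9. Two bonds form, C6-C2 and C1-N9, while C6-N5 drops to a double bond and C2-N9 drops to a single bond. The product is a five-membered ring.

The step drawn here, read from left to right, is a 1,3-dipolar cycloaddition of a nitrile ylide to an imine.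

One saddle point can carry several correct numbers, and I want them kept apart. How high is the climb to it? Counted from which starting point? Does the figure stay put when the method changes on unchanged geometries, and when a continuum solvent is switched on?

First the plain number. Unless something else is named, an energy here is an electronic energy at ωB97M-V/def2-TZVP on geometries from B3LYP-D3(BJ)/def2-SVP in the gas phase, and a barrier is counted from the separated molecules. The calculation finds a barrier of 7.0 kcal/mol in electronic energy above the separated molecules at ωB97M-V/def2-TZVP//B3LYP-D3(BJ)/def2-SVP in the gas phase.

The partners also form a complex at the reactant end of the path, and that minimum is a starting point of its own. The same saddle point has a barrier of 11.4 kcal/mol in electronic energy above the complex of the two partners at ωB97M-V/def2-TZVP//B3LYP-D3(BJ)/def2-SVP in the gas phase. The distance between the two zeros can also be read at the level of the geometries. Counted from the complex of the two partners the barrier in electronic energy at B3LYP-D3(BJ)/def2-SVP in the gas phase is 5.8 kcal/mol higher than counted from the separated molecules. Keep basis-set superposition in mind: with a double-zeta basis, partners that sit close use each other's basis functions, so the complex and the saddle point both come out a few kcal/mol too low relative to the separated molecules.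

Next, keep the geometries and swap the method. On the geometries optimised at B3LYP-D3(BJ)/def2-SVP, the saddle point's and those of the minima on both sides, the barrier in electronic energy above the separated molecules in the gas phase comes to 4.7 kcal/mol at B3LYP-D3(BJ)/def2-SVP, 4.6 kcal/mol at M06-2X/6-31G(d), 7.0 kcal/mol at ωB97X-D/6-311+G(d,p) and 7.0 kcal/mol at ωB97M-V/def2-TZVP. Each method now gets set against the level of the geometries themselves. Going from B3LYP-D3(BJ)/def2-SVP to M06-2X/6-31G(d)//B3LYP-D3(BJ)/def2-SVP, in electronic energy in the gas phase, moves the barrier, counted from the separated molecules, by 0.1 kcal/mol, which counts as about the same. Going from B3LYP-D3(BJ)/def2-SVP to ωB97X-D/6-311+G(d,p)//B3LYP-D3(BJ)/def2-SVP, in electronic energy in the gas phase, raises the barrier, counted from the separated molecules, by 2.3 kcal/mol.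

Last comes a continuum around the molecules. Going from the gas phase to a conductor-like polarizable continuum model of acetonitrile at B3LYP-D3(BJ)/def2-SVP, in electronic energy, raises the barrier, counted from the separated molecules, by 1.7 kcal/mol. Switching the solvent model, going from the gas phase to the SMD (solvation model based on density) continuum model of acetonitrile at B3LYP-D3(BJ)/def2-SVP, in electronic energy, raises the barrier, counted from the separated molecules, by 1.8 kcal/mol. Turning to the other solvent, going from the gas phase to a conductor-like polarizable continuum model of toluene at B3LYP-D3(BJ)/def2-SVP, in electronic energy, moves the barrier, counted from the separated molecules, by 0.9 kcal/mol, which counts as about the same. And with its second model, going from the gas phase to the SMD (solvation model based on density) continuum model of toluene at B3LYP-D3(BJ)/def2-SVP, in electronic energy, raises the barrier, counted from the separated molecules, by 1.2 kcal/mol.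

Where does the step lead? The step shows a reaction energy in electronic energy between the minima at the two ends of the path at B3LYP-D3(BJ)/def2-SVP in the gas phase that comes to -56.0 kcal/mol. It also shows a reaction energy in electronic energy between the minima at the two ends of the path at ωB97M-V/def2-TZVP//B3LYP-D3(BJ)/def2-SVP in the gas phase that comes to -63.1 kcal/mol.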